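`C[S:8]c1ccccc1F.C1CC1[C:6](=[O:4])[O:1][OH:5]`

The question is which bonds change when this sulfide meets this peracid, and what barrier the calculation gives for the step. At sulfur, S8 in `C[S:8]c1ccccc1F` carries a methyl group and a phenyl ring, and that ring bears fluorine on the carbon next to the one bonded to S8. In the other molecule, `C1CC1[C:6](=[O:4])[O:1][OH:5]`, C6 carries a three-membered carbon ring, a doubly bonded O4 and a singly bonded O1; O1 is joined to O5, and O5 bears H5. The whole step reads `C[S:8]c1ccccc1F.C1CC1[C:6](=[O:4])[O:1][OH:5]>>C[S@@:8](c1ccccc1F)=[O:5].C1CC1[C:6]([OH:4])=[O:1]`. The step drawn here, read from left to right, is an oxidation of a sulfide or thiophene at sulfur by a peracid.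

On the left, S8 has two bonds to carbon and none to oxygen, and no atom on either side carries a formal charge. Six atoms carry every change: S8, O5, H5, O4, O1 and C6. The fluorinated ring, the methyl group and the three-membered ring stand on the right exactly as on the left. S8-O5 forms and O5-O1 breaks, so O5 passes from the peracid to sulfur. O5-H5 breaks and H5-O4 forms, so the hydrogen passes from O5 to O4. O1-C6 rises to a double bond, and C6-O4 drops to a single bond, so the two oxygens on C6 exchange roles. The new sulfoxide has S8 bonded to O5 beside its methyl group and aryl ring, and it is drawn with a defined configuration at sulfur. The new carboxylic acid has C6 doubly bonded to O1 and singly bonded to O4, which now bears the former H5.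

Electronic energies in the gas phase, barriers from the separated molecules; both levels on geometries from B3LYP-D3(BJ)/def2-SVP. +11.7 kcal/mol: by so much this step's barrier moves from B3LYP-D3(BJ)/def2-SVP, 4.8 kcal/mol, to ωB97M-V/def2-TZVP, 16.5 kcal/mol. Of its class 68 steps are computed alike: for them that move has a median of +10.6 kcal/mol, and eight of ten lie between +9.8 kcal/mol and +12.3 kcal/mol: this step lies inside that span. A next step of this class computed alike: its barrier at B3LYP-D3(BJ)/def2-SVP plus the class's median, give or take 1.7 kcal/mol, is what to expect at ωB97M-V/def2-TZVP: it held in eight of ten or more of these steps. For this step the sum is 15.4 kcal/mol and the barrier at ωB97M-V/def2-TZVP 16.5 kcal/mol: 1.1 kcal/mol apart, within the allowance; without the median added the miss is 11.7 kcal/mol; this step is one of the 68 steps counted.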